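`O=[C:4]1[CH2:1]/[C:2](=C\c2ncco2)[O:8]1`

C1-C4 and O8-C2 are the two bonds that have to break in `O=[C:4]1[CH2:1]/[C:2](=C\c2ncco2)[O:8]1>>O=[C:4]=[O:8].C(c1ncco1)=[C:2]=[CH2:1]`; no two atoms apart on the left side are bonded on the right. The step drawn here, read from left to right, is a loss of carbon dioxide from a 4-alkylidene beta-lactone to an allene. The reactant, `O=[C:4]1[CH2:1]/[C:2](=C\c2ncco2)[O:8]1`, is a four-membered lactone whose ring bears an exocyclic carbon-carbon double bond. In it C4 is the carbonyl carbon, with its doubly bonded oxygen outside the ring, and O8 is the ring oxygen. C1 is a methylene carbon with two hydrogens. C2 carries no hydrogen; the exocyclic double bond starts there and ends at a carbon with one hydrogen and a five-membered oxazole ring, attached through the ring carbon that lies between its nitrogen and its oxygen. The two bonds that break are opposite edges of the lactone ring, and the remaining edges, C1-C2 and C4-O8, are single bonds as drawn. On the product side stand two molecules. One is carbon dioxide, `O=[C:4]=[O:8]`, which holds C4, O8 and the carbonyl oxygen of the lactone; C4-O8 rises to a double bond. The other is the allene `[CH2:1]=[C:2]=Cc1ncco1`, in which C1-C2 rises to a double bond; C2 is the central carbon of two cumulated double bonds, and C1 is a methylene end. The class is one in which one molecule becomes two; both reaction energies are taken between the separate, relaxed molecules of the two sides, the reactant side's energy being taken off the product side's; everything here is at B3LYP-D3(BJ)/def2-SVP in the gas phase, the geometries and harmonic frequencies too; free energies are for ideal gases at 298.15 K, each species at 1 atm. This step has an electronic reaction energy of 3.4 kcal/mol; in free energy it stands at -10.6 kcal/mol: a correction of -14.0 kcal/mol. One molecule ends as two, so vibration has turned into free motion: the entropy term alone comes to -11.9 kcal/mol; beside the entropy term stands -2.1 kcal/mol of zero-point energy and thermal enthalpy. Class aside, over 8,144 computed steps in which one molecule becomes two, none larger than 24 non-hydrogen atoms, the median correction is -15.1 kcal/mol, four in five from -17.1 kcal/mol to -13.3 kcal/mol; where no class is known, take 15.1 kcal/mol off the electronic reaction energy and keep a margin of 2.0 kcal/mol. The margin is too narrow for some kinds of splitting, though, which take off about 18 kcal/mol. Counting this class alone, 60 steps give a median correction of -14.1 kcal/mol, four in five between -14.3 kcal/mol and -13.6 kcal/mol; this step's own correction lies inside that range. The reaction energy in free energy of a further step of this class is estimated by its electronic reaction energy less 14.1 kcal/mol, the margin being 0.5 kcal/mol, as far as that range reaches from the median; what the margin covers is the correction's spread, not the error of a reaction energy. On this step the coarser rule gives -11.7 kcal/mol against -10.6 kcal/mol computed: 1.1 kcal/mol apart, inside the coarser rule's margin of 2.0 kcal/mol. By the class's rule the estimate is 3.4 kcal/mol less 14.1 kcal/mol, or -10.7 kcal/mol: a gap of 0.1 kcal/mol to the computed -10.6 kcal/mol, inside that rule's margin of 0.5 kcal/mol; here the class's rule comes nearer.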